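I start from the bonds in `CC(=O)/[CH:5]=[N+:6](/C)[O-:2].CCOC(=O)C[C:4]#[CH:8]>>CCOC(=O)C[C:4]1=[CH:8][O:2][N:6](C)[C@@H:5]1C(C)=O`: C5-C4 has to form, and O2-C8 has to form. The step drawn here, read from left to right, is a 1,3-dipolar cycloaddition of a nitrone to an alkyne.

Now I read the left side. C5 carries the acetyl group and a hydrogen, and it is doubly bonded to N6. N6 carries a methyl group and O2, with a positive formal charge on N6 and a negative one on O2. In the other molecule, C8 is the terminal carbon of the triple bond and carries a hydrogen. C4 carries the methylene group of the ethyl ester. That pairs C5 with C4 and O2 with C8.

Then the right side. I count the ring: C5, C4, C8, O2, N6. That makes five atoms. C5-N6 drops to a single bond. C4-C8 is drawn triple on the left and double on the right.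

Now the saddle point between the two sides. Its geometry was found at B3LYP-D3(BJ)/def2-SVP in gas phase, and the minima on both sides were optimised the same way. At the saddle point the reacting atoms form a ring of five atoms, and the non-reacting carbonyl group on C5 is s-trans. Every other level I take up is a single point on those structures.

I have three questions. How high is the barrier at the geometry's own level? How far does the barrier shift at each other level? What reaction energy goes with each?

Unless something else is named, an energy here is an electronic energy at B3LYP-D3(BJ)/def2-SVP in the gas phase and a barrier is counted from the separated molecules. The step has a 3.8 kcal/mol barrier in electronic energy above the separated molecules at B3LYP-D3(BJ)/def2-SVP in the gas phase. It also carries a -50.9 kcal/mol reaction energy in electronic energy between the separate, relaxed molecules of the two sides at B3LYP-D3(BJ)/def2-SVP in the gas phase.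

I take the basis set next. I keep the functional and change the basis set. This single point gives a 3.2 kcal/mol barrier in electronic energy above the separated molecules at B3LYP-D3(BJ)/6-31G(d)//B3LYP-D3(BJ)/def2-SVP in the gas phase. For the whole step I write down a -52.4 kcal/mol reaction energy in electronic energy between the separate, relaxed molecules of the two sides at B3LYP-D3(BJ)/6-31G(d)//B3LYP-D3(BJ)/def2-SVP in the gas phase. From B3LYP-D3(BJ)/def2-SVP to B3LYP-D3(BJ)/6-31G(d)//B3LYP-D3(BJ)/def2-SVP the barrier, counted from the separated molecules, moves by 0.6 kcal/mol: the two values count as about the same; both barriers are in electronic energy in the gas phase.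

Now I change the functional, and the basis set with it. The saddle point here carries an 11.8 kcal/mol barrier in electronic energy above the separated molecules at ωB97X-D/def2-TZVP//B3LYP-D3(BJ)/def2-SVP in the gas phase. The whole step comes with a -49.9 kcal/mol reaction energy in electronic energy between the separate, relaxed molecules of the two sides at ωB97X-D/def2-TZVP//B3LYP-D3(BJ)/def2-SVP in the gas phase. From B3LYP-D3(BJ)/def2-SVP to ωB97X-D/def2-TZVP//B3LYP-D3(BJ)/def2-SVP the barrier, counted from the separated molecules, rises by 8.0 kcal/mol; both barriers are in electronic energy in the gas phase.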